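`O=S(=O)(c1ccccc1)[CH:5]=[N+:9]=[N-:7].FC(F)[C:2]#[CH:1]>>O=S(=O)(c1ccccc1)[C@@H:5]1[N:9]=[N:7][CH:1]=[C:2]1C(F)F`

`[CH2:5]=[N+:9]=[N-:7].FC(F)[C:2]#[CH:1]>>FC(F)[C:2]1=[CH:1][N:7]=[N:9][CH2:5]1`

Taken from left to right as drawn, the one reaction is a 1,3-dipolar cycloaddition of a diazo compound to an alkyne and so is the other.

One group is exchanged between the two reactions: C5 carries a phenylsulfonyl group, bound through its sulfur atom, in the phenylsulfonyl member, and a hydrogen atom in that position in the hydrogen member. The left-hand side of each reaction holds two separate molecules. The first is the diazo compound `O=S(=O)(c1ccccc1)[CH:5]=[N+:9]=[N-:7]` in the phenylsulfonyl member and `[CH2:5]=[N+:9]=[N-:7]` in the hydrogen member, an open chain of C5, N9 and N7 with a formal positive charge on N9 and a formal negative charge on N7. The second, in both members, is the alkyne `FC(F)[C:2]#[CH:1]`, in which C1 bears a hydrogen atom and C2 bears a difluoromethyl group.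

The right-hand side of each reaction holds one molecule, `O=S(=O)(c1ccccc1)[C@@H:5]1[N:9]=[N:7][CH:1]=[C:2]1C(F)F` in the phenylsulfonyl member and `FC(F)[C:2]1=[CH:1][N:7]=[N:9][CH2:5]1` in the hydrogen member. Its ring has five atoms, in the sequence C5, N9, N7, C1, C2, and carries no formal charges. Two new bonds close that ring: C5-C2 forms and N7-C1 forms. C5-N9 drops to a single bond, and C2-C1 drops to a double bond.

The exchanged group stands directly on C5, on both sides of the reaction. C5 is an atom whose bonds change, and on the right-hand side it is a ring atom bonded to both C2 and N9. The phenylsulfonyl member's C5 is drawn there as a stereocentre, bearing the group and one hydrogen atom; the hydrogen member's C5 bears two hydrogen atoms.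

One definition serves both members: right-hand side less left-hand side, taken between the separate, relaxed molecules of the two sides; structures are not part of the comparison: reactants and products are the gas-phase ones in both media; which member has the lower, that is the more negative, reaction energy is said only for differences above 1.0 kcal/mol; only the medium changes; the reaction energies stay electronic and at B3LYP-D3(BJ)/def2-SVP.

For the reaction energy in the gas phase the calculation returns -61.5 kcal/mol for the phenylsulfonyl member and -58.7 kcal/mol for the hydrogen member; the phenylsulfonyl member's reaction energy is the lower of the two, by 2.8 kcal/mol.

Taken in a conductor-like polarizable continuum model of toluene, the reaction energy is -60.7 kcal/mol in the phenylsulfonyl member's case and -59.5 kcal/mol in the hydrogen member's; the phenylsulfonyl member's reaction energy is the lower of the two, by 1.2 kcal/mol.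

The hydrogen member's reaction energy less the phenylsulfonyl member's equals the energy of an exchange on paper, in which the hydrogen member's reaction runs forwards and the phenylsulfonyl member's backwards.

The shifts from the gas phase to the conductor-like model of toluene are +0.8 kcal/mol (the phenylsulfonyl member) and -0.8 kcal/mol (the hydrogen member); with its sign, the difference is +2.8 kcal/mol before and +1.2 kcal/mol after the change, 1.6 kcal/mol apart.

The count for this class covers 329 pairs built from 315 reactions: 0.3 kcal/mol is the median size of a difference's change, 0.5 kcal/mol that of a reaction energy's shift; in eight pairs out of ten the change is 0.8 kcal/mol or less; a lower member is named in the gas phase in 261 pairs; in the conductor-like model of toluene that member stays lower in 241, gives way in none, and the call is too close in 20; this pair is part of that count.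

If a further pair from the class is to be judged, take the difference in the conductor-like model of toluene to be its value in the gas phase: within 0.8 kcal/mol of that value eight times out of ten; the ranking is kept in 241 of 261 ranked pairs; one reaction energy alone shifts by 0.5 kcal/mol in the median, more than the 0.3 kcal/mol of a difference but short of double; the counts compare one setting with the other and give no verdict on the continuum model.

This pair: a change of 1.6 kcal/mol in the difference, outside the 0.8 kcal/mol that covers eight pairs in ten; the ranking is the same both times: the phenylsulfonyl member lies lower in the gas phase and in the conductor-like model of toluene.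

How often such an estimate holds was counted on some computed cases of the class; for further cases it may hold less often.

On the same geometries the more reliable ωB97M-V/def2-TZVP gives gas-phase reaction energies of -58.9 kcal/mol for the phenylsulfonyl member and -60.5 kcal/mol for the hydrogen member. By those values the hydrogen member has the lower reaction energy, the reverse of the order found above. In toluene, by the same solvent shifts as above, they become -58.1 kcal/mol for the phenylsulfonyl member and -61.3 kcal/mol for the hydrogen member, so there the hydrogen member has the lower reaction energy, the reverse of the order found above.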